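`[BH3-:7][NH3+:5].COC[C:9](c1ccc(F)cc1)=[O:4]>>[BH2:7][NH2:5].COC[C@@H:9](c1ccc(F)cc1)[OH:4]`

`[BH3-:7][NH3+:5].COC[C:9](c1cccc(Cl)c1)=[O:4]>>[BH2:7][NH2:5].COC[C@H:9](c1cccc(Cl)c1)[OH:4]`

Taken from left to right as drawn, the one reaction is a transfer of two hydrogens from an amine borane to a carbonyl group and so is the other.

The one group that differs between the two reactions is the aryl ring on C9: the 4-fluorophenyl member has a fluorine on the ring carbon opposite the one bonded to C9, and the 3-chlorophenyl member has a chlorine on a ring carbon two bonds away from that one. On the left-hand side of each reaction stand two molecules: the amine borane, with formal charges on B7 and N5, and a ketone whose carbonyl group joins C9 and O4, with a methoxymethyl group as the other substituent on C9. On the right-hand side stand two molecules as well: an uncharged molecule in which B7 and N5 each carry two hydrogens, and an alcohol with its hydroxyl group on C9. The right-hand side has two bonds that the left-hand side lacks, H5-O4 and H7-C9. Two bonds are gone, H5-N5 and B7-H7. C9-O4 drops to a single bond. On both sides the ring is bonded directly to C9, an atom whose bonds change, and the halogen stands out on the ring, away from C9.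

A reaction energy is, for both members, the difference between the separate, relaxed molecules of the two sides, left-hand side subtracted from right-hand side; which member has the lower, that is the more negative, reaction energy is said only for differences above 1.0 kcal/mol; the same structures, those optimised at B3LYP-D3(BJ)/def2-SVP, are used at both levels; neither the kind of energy nor the medium changes: each number is an electronic reaction energy in the gas phase.

The 4-fluorophenyl member's reaction energy at B3LYP-D3(BJ)/def2-SVP amounts to -17.6 kcal/mol, the 3-chlorophenyl member's to -20.1 kcal/mol; the two differ by 2.5 kcal/mol, with the 3-chlorophenyl member the lower.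

At ωB97M-V/def2-TZVP the 4-fluorophenyl member shows a reaction energy of -20.8 kcal/mol, the 3-chlorophenyl member one of -23.5 kcal/mol: the 3-chlorophenyl member is lower in reaction energy by 2.7 kcal/mol.

On paper, the 3-chlorophenyl member's reaction forwards and the 4-fluorophenyl member's backwards add up to an exchange, whose energy is the 3-chlorophenyl member's reaction energy less the 4-fluorophenyl member's.

On going from B3LYP-D3(BJ)/def2-SVP to ωB97M-V/def2-TZVP the reaction energy of the 4-fluorophenyl member shifts by -3.2 kcal/mol, the one of the 3-chlorophenyl member by -3.4 kcal/mol: the difference goes from -2.5 kcal/mol to -2.7 kcal/mol, a change of 0.2 kcal/mol.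

Within the class (271 counted pairs from 249 reactions), this change of level shifts a reaction energy by 1.7 kcal/mol and the difference within a pair by 0.5 kcal/mol, median sizes; in eight pairs out of ten the difference changes by at most 1.3 kcal/mol; ranking is possible at B3LYP-D3(BJ)/def2-SVP for 198 pairs: at ωB97M-V/def2-TZVP the ranking comes out the same in 183, opposite in none, too close to call in 15; this pair is part of that count.

Looking ahead to the next pair of this class, the difference at ωB97M-V/def2-TZVP can be put equal to the one at B3LYP-D3(BJ)/def2-SVP, a rule that is off by 1.3 kcal/mol or less eight times out of ten; the ranking is kept in 183 of 198 ranked pairs; for a single reaction energy the median shift is 1.7 kcal/mol, two times the difference's 0.5 kcal/mol or more; whether either level is right in itself, these counts do not say.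

Held against that rule, this pair's difference changes by 0.2 kcal/mol, within the rule's 1.3 kcal/mol; the 3-chlorophenyl member stays the lower member, at B3LYP-D3(BJ)/def2-SVP and at ωB97M-V/def2-TZVP.

How often such an estimate holds was counted on some computed cases of the class; for further cases it may hold less often.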